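`COC[C:6](COC)=[O+:5][BH3-:4]`

Notes on this one. Two methoxymethyl groups sit on C6, identical as drawn; each reaches C6 through its methylene carbon, and that carbon also holds an ether oxygen with a methyl group on it. The third neighbour of C6 is O5, joined to it by a double bond. O5 is bonded to B4, and B4 carries three hydrogens, H4 among them. The reaction as drawn: `COC[C:6](COC)=[O+:5][BH3-:4]>>COC[CH:6](COC)[O:5][BH2:4]`. The reactant is a ketone with borane bound at its carbonyl oxygen: O5 has the positive formal charge, B4 the negative one. In the reaction H4 goes from boron to carbon: B4-H4 breaks and H4-C6 forms. C6-O5 drops to a single bond. In the product C6 bears the former H4 as its new substituent, B4 bears two hydrogens, and O5 and B4 are formally neutral. For this reaction's class there is a card (the numbers of one class's reactions, counted together), made from 44 reactions that we computed ourselves; as drawn, each is a hydride shift from boron to carbon in the Lewis adduct of a borane and a carbonyl compound; these reactions all start from the adduct of formaldehyde, an aldehyde whose formyl group stands on a saturated carbon, methyl glyoxylate, or a ketone, and borane or dimethylborane, and have their barrier counted from that adduct, not from the free reactants. The setting: electronic energy, ωB97M-V/def2-TZVP//B3LYP-D3(BJ)/def2-SVP, the gas phase; a barrier is measured from the minimum at the reactant end of the path. 13.2 kcal/mol is the card's median barrier, and 11.0 kcal/mol to 14.8 kcal/mol holds eight of ten of its barriers. Estimating each member by the median of all the others gives a mean absolute error of 1.1 kcal/mol, and 82% of the members come out within two kcal/mol. For this reaction, left out of the count, the card says 13.2 kcal/mol. Calculated, this reaction's barrier is 14.2 kcal/mol. This barrier lies inside the span in which eight of ten of the card's barriers lie. The estimate came out 1.0 kcal/mol too low, a miss about as large as the card's mean error of 1.1 kcal/mol. At the saddle point, H4-C6: between 1.95 Å and 2.12 Å in eight of ten of the card's reactions, 2.06 Å by the card's estimate, 2.13 Å in the calculation; B4-H4: between 1.24 Å and 1.26 Å in eight of ten of the card's reactions, 1.24 Å by the card's estimate, 1.23 Å in the calculation.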